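Seeing `C(F)(CO[C@](c1c(n(nn1)Cc1cc(ccc1)Cn1nnc(c1C(=O)O)C(O)=O)C(O)=O)([O-:6])[NH+:7]1CCCC1)(F)F.c1c[nH:5][c:10](cc1)=[O:9]>>[OH:6][C@@]([N:7]1CCCC1)(c1c(n(Cc2cc(ccc2)Cn2nnc(c2C(=O)O)C(=O)O)nn1)C(=O)O)OCC(F)(F)F.c1cc[c:10]([n:5]c1)[OH:9]`, the forecaster reasoned that separated charges on O6 and N7 should be very poorly stabilised. What happens here is a proton relay by way of 2-pyridone that turns a zwitterionic tetrahedral adduct into the neutral one. In the substrate O6 bears the negative charge and N7 the positive one, and both are attached to one carbon. In the pyridone, H5 stands on N5 and O9 is the carbonyl oxygen. As drawn, O6-H5 and H7-O9 form, and N7-H7 and N5-H5 break.

The forecaster judged O6 to be a strong base and N7-H7 a strong acid. It thought that the trifluoroethoxy group and the triazole would make the ammonium more acidic. It reasoned that neutralising the charges should release a great deal of energy. The cost of the less favoured pyridine tautomer was expected to offset that release only in part. The forecaster assumed a pre-organised reactant with H5 drawn toward O6. It expected the highest point in energy to come as H7 moved from N7 to O9. From all this the forecaster inferred a figure for the barrier.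

The same reasoning should also fix the two lengths around H7. The forecaster reasoned that an exergonic step should have a transition state early with respect to H7. N7-H7 should then be stretched only moderately. H7-O9 should be long at the saddle point, yet it should be drawn in as O9 gains basicity with the loss of H5 from N5.

Both energies and geometries were produced by a neural network potential, OrbMol v2. Numbers mean gas-phase electronic energy, counted from the minimum at the start of the path, except where stated; at the start of the path the molecules form one complex.

The energy balance of the step stands at a -0.5 kcal/mol reaction energy between the path's two minima, the products lying together as one complex. At this level, and between these minima, the step releases less energy than the forecaster expected. For the height of the saddle point the calculation gives a 5.0 kcal/mol barrier. The blind guess of 3.0 kcal/mol for the barrier lies 2.0 kcal/mol under the calculated value. The path was followed from one starting conformer.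

Now the structures. The reactant has N5-H5 of length 1.05 Å at the reactant end and N7-H7 at 1.04 Å at the reactant end. The product has O6-H5 at 0.99 Å in the path's last minimum and H7-O9 at 1.01 Å in the path's last minimum. Between these two pictures stands the saddle point, and for the proton H5 it shows N5-H5 at 1.37 Å in the transition state and O6-H5 at 1.14 Å at the transition state. The Wiberg bond orders stem from GFN2-xTB. Around H5 the same structure carries a bond order of 0.34 for N5-H5 at the transition state and a bond order of 0.52 for O6-H5. Around H7 it carries a bond order of 0.69 for N7-H7 and a bond order of 0.20 for H7-O9. On the pyridone carbon, the computed structure has a bond order of 1.39 for O9-C10.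

The lengths around H7 remain. On the nitrogen side the optimised structure has N7-H7 of length 1.10 Å in the transition structure. The guess of 1.17 Å for N7-H7 is 0.07 Å longer than the calculated value. On the oxygen side stands H7-O9 at 1.48 Å at the saddle point. The guess of 1.38 Å for H7-O9 is 0.10 Å shorter than the calculated value. The potential was fitted to ωB97M-V/def2-TZVPD. A fit to DFT on related steps lowered the energy of the saddle point by three tenths of a kcal/mol.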